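`C[C:9](C)=[C:5]=O.C[C:6]#[C:4]C`

What has to happen at C9-C4, C5-C6, C9-C5 and C6-C4 in `C[C:9](C)=[C:5]=O.C[C:6]#[C:4]C>>C[C:9]1(C)[C:5](=O)[C:6](C)=[C:4]1C`? As drawn, from left to right, this step is a [2+2] cycloaddition of a ketene with an alkyne to a cyclobutenone. C9-C4 and C5-C6 are the two bonds that form, and neither exists in the separate molecules. No bond breaks outright. C9-C5 drops to a single bond. C6-C4 is a triple bond in the alkyne and a double bond in the product. The ketene `C[C:9](C)=[C:5]=O` is a chain of three atoms joined by two double bonds: C9, C5 and the oxygen. C9, at the end of that chain, carries two methyl groups and no hydrogen. C5, the middle atom, carries nothing beyond C9 and the oxygen. The alkyne `C[C:6]#[C:4]C` has C6 and C4 joined by the triple bond, with one methyl group on each. The two ends of this alkyne are alike as drawn, and the labels alone tell them apart: C4 is the end that meets C9, and C6 is the end that meets C5. Each of the four reacting atoms is a carbon, and none of them bears a hydrogen. The oxygen on C5 has its double bond to C5 drawn on both sides of the arrow. The new ring in `C[C:6]1=[C:4](C)[C:9](C)(C)[C:5]1=O` has four members, C9, C5, C6 and C4 in that order around it, and the two new bonds close it. C9 now bears its two methyl groups and two ring bonds, C5 is the ring's carbonyl carbon, and C6 and C4 each bear a methyl group at the ring's carbon-carbon double bond. Counted from the separated molecules: electronic energies, gas phase, geometries from B3LYP-D3(BJ)/def2-SVP throughout. From B3LYP/def2-SVP to B3LYP-D3(BJ)/def2-SVP this step's barrier goes from 25.6 kcal/mol to 18.5 kcal/mol: by -7.1 kcal/mol. Eight of ten of the 70 steps of its class computed alike show a move between -8.0 kcal/mol and -4.7 kcal/mol, with a median of -6.3 kcal/mol: this step lies inside that span. The barrier at B3LYP/def2-SVP with the class's median added came within 1.7 kcal/mol of the barrier at B3LYP-D3(BJ)/def2-SVP in eight of ten or more of these steps: allow for as much on a next step of the class. On this step itself 25.6 kcal/mol with the median added gives 19.3 kcal/mol, 0.8 kcal/mol from the 18.5 kcal/mol at B3LYP-D3(BJ)/def2-SVP: within that allowance; taken as it is, the barrier at B3LYP/def2-SVP misses that at B3LYP-D3(BJ)/def2-SVP by 7.1 kcal/mol; this step is one of the 70 steps counted.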